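`CO/[CH:3]=[CH:5]/[CH:8]=[CH:4]/C.N#C[C:9]#[CH:1]>>CO[C@@H:3]1[CH:5]=[CH:8][C@H:4](C)[CH:1]=[C:9]1C#N`

`CC(=O)O/[CH:3]=[CH:5]/[CH:8]=[CH:4]/C.N#C[C:9]#[CH:1]>>CC(=O)O[C@H:3]1[CH:5]=[CH:8][C@@H:4](C)[CH:1]=[C:9]1C#N`

As drawn, from left to right, either reaction is a Diels-Alder reaction with an alkyne as the dienophile.

One thing differs between the two reactions: the oxygen on C3 carries a methyl group in the methoxy member and an acetyl group in the acetoxy member. Everything else is shared. The products are drawn with opposite handedness, but the hand is arbitrary: each reaction gives both enantiomers. The diene is the open chain C3, C5, C8, C4, with double bonds at C5-C3 and C4-C8 and a single bond at C8-C5; the far end, C4, carries a methyl group. The partner is the same small alkyne in both: C1 bears a hydrogen, C9 bears a cyano group, and C1-C9 is the triple bond. Two bonds form, C4-C1 and C3-C9, and no bond breaks. C5-C3 drops to a single bond. C4-C8 drops to a single bond. C8-C5 rises to a double bond. C1-C9 goes from a triple bond to a double bond. Note for later: the changed group sits directly on a reacting atom. C3 is the carbon of the new bond to C9, and the group is attached to C3 through its oxygen. Each product is a six-membered carbon ring. In it, C3 and C4 are the two ring carbons with a drawn configuration, and the cyano group stays on C9, right next to C3.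

The zero of both barriers is the separated molecules; both kinds of energy rest on the geometries computed at B3LYP-D3(BJ)/def2-SVP, and the harmonic frequencies are computed there too; gaps of 1.0 kcal/mol or less are left uncalled; all barriers here come from one level, B3LYP-D3(BJ)/def2-SVP, in the gas phase; to get the zero-point-corrected energy, the harmonic vibrations' zero-point energy is added to the electronic energy.

In electronic energy the calculation gives 9.3 kcal/mol for the methoxy member and 8.1 kcal/mol for the acetoxy member; the acetoxy member's is the lower by 1.2 kcal/mol.

In the zero-point-corrected energy one finds a barrier of 10.5 kcal/mol for the methoxy member and of 9.4 kcal/mol for the acetoxy member; the gap is 1.1 kcal/mol, and the lower barrier is the acetoxy member's.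

The methoxy member's barrier moves by +1.2 kcal/mol from electronic energy to the zero-point-corrected energy, the acetoxy member's by +1.3 kcal/mol; the gap, the acetoxy member's barrier less the methoxy member's, goes from -1.2 kcal/mol to -1.1 kcal/mol: a move of 0.1 kcal/mol.

Over 67 counted pairs, made of 89 reactions of this class, the same change of the kind of energy moves a barrier by 1.1 kcal/mol in the median and a pair's gap by 0.1 kcal/mol, sizes without sign; eight of ten gaps move by 0.3 kcal/mol or less; 44 of the pairs have a gap that is called in electronic energy: in the zero-point-corrected energy the order is kept in 44 of these, turned round in none and too close to call in none; the count holds this pair too.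

For a further pair of this class, the estimate of the gap in the zero-point-corrected energy is the gap in electronic energy, to within 0.3 kcal/mol in eight cases of ten; against a gap's 0.1 kcal/mol, a barrier's own median move is 1.1 kcal/mol: twice as much or more; what is counted is how the change of the kind of energy carries through a pair, not the error of the harmonic treatment.

Here the gap moves by 0.1 kcal/mol and so lies within the 0.3 kcal/mol that eight of ten keep; the acetoxy member has the lower barrier in electronic energy and in the zero-point-corrected energy alike: the order holds.

How often such an estimate holds was counted on some computed cases of the class; for further cases it may hold less often.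

Outside that comparison, on the same geometries, the more reliable ωB97M-V/def2-TZVP gives electronic barriers of 16.7 kcal/mol for the methoxy member and 15.5 kcal/mol for the acetoxy member.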